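Look first at what is drawn. The pentafluorophenyl member is `C/[C:3](c1c(F)c(F)c(F)c(F)c1F)=[S+:4]\[O-:9].FC(F)(F)[C:2]#[CH:7]>>C[C@@:3]1(c2c(F)c(F)c(F)c(F)c2F)[S:4][O:9][C:2](C(F)(F)F)=[CH:7]1`. The 1,3-dioxolan-2-yl member is `C/[C:3](C1OCCO1)=[S+:4]\[O-:9].FC(F)(F)[C:2]#[CH:7]>>C[C@@:3]1(C2OCCO2)[S:4][O:9][C:2](C(F)(F)F)=[CH:7]1`. Where do they differ? Only in the group on C3, the carbon that also carries a methyl group and a double bond to S4. S4 in turn carries O9. The alkyne brings C7, which carries a hydrogen, and C2, which carries a trifluoromethyl group. C3-C7 forms and O9-C2 forms, and a five-membered ring closes with S4 inside it. The group you change sits directly on an atom that gains a bond.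

What would you guess from the structures alone? The forecaster reasoned that the trifluoromethyl group would leave the alkyne electron-poor and that electron donation from the sulfur-oxygen unit would push the reaction. It expected a group draining density from C3 to raise the barrier. It expected the same of a group conjugated with the starting unit, since that conjugation would be partly lost as C3 bends. The forecaster thought the pentafluorophenyl ring would do both. The forecaster thought the 1,3-dioxolan-2-yl group would withdraw only weakly and offer no conjugation to lose. The forecaster expected the 1,3-dioxolan-2-yl member to have the lower barrier. It guessed a size for the gap as well.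

Barriers are counted from the separated molecules; unless something else is named they are given in electronic energy, in the gas phase, at ωB97M-V/def2-TZVP//B3LYP-D3(BJ)/def2-SVP. On the direction, the blind forecast that the 1,3-dioxolan-2-yl member would have the lower barrier holds: the barrier in electronic energy above the separated molecules at ωB97M-V/def2-TZVP//B3LYP-D3(BJ)/def2-SVP in the gas phase for the pentafluorophenyl member, 22.0 kcal/mol, is higher than that for the 1,3-dioxolan-2-yl member, 20.6 kcal/mol. And the distance between the two members? The barrier in electronic energy above the separated molecules at ωB97M-V/def2-TZVP//B3LYP-D3(BJ)/def2-SVP in the gas phase of the pentafluorophenyl member lies 1.4 kcal/mol above that of the 1,3-dioxolan-2-yl member. The blind forecast of 2.5 kcal/mol for the gap by which the 1,3-dioxolan-2-yl member would lie below the other, both barriers taken in electronic energy above the separated molecules at ωB97M-V/def2-TZVP//B3LYP-D3(BJ)/def2-SVP in the gas phase, came out 1.1 kcal/mol too large, which counts as a hit.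

Now turn to each transition state, starting from C3, where the group sits, and going on to the two new bonds, C3-C7 and O9-C2. By bond order is meant the Wiberg bond order in the IAO basis, by charge the IAO charge, at B3LYP-D3(BJ)/def2-SVP. What do you find at C3, C7 and C2, and in those two bonds? The two members are about the same in the share of its change in bond order that C3-C7 has made, the share of its change in bond order that O9-C2 has made, the charge on C3, the charge on C7 and the charge on C2, all at the transition state. How far along is the step as a whole? The transition state is early in both members. What of O9, the atom that closes the second new bond? The pentafluorophenyl member shows a charge of -0.66 e on O9 at the transition state of the pentafluorophenyl member, and the 1,3-dioxolan-2-yl member shows a charge of -0.68 e on O9 at the transition state of the 1,3-dioxolan-2-yl member.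

Where does each step end? Both products carry the five-membered ring drawn above. The reaction energy in electronic energy between the separate, relaxed molecules of the two sides at ωB97M-V/def2-TZVP//B3LYP-D3(BJ)/def2-SVP in the gas phase for the pentafluorophenyl member, -52.8 kcal/mol, is higher than that for the 1,3-dioxolan-2-yl member, -56.9 kcal/mol. Finally, set beside all this the barriers from the method that gave the geometries: the barrier in electronic energy above the separated molecules at B3LYP-D3(BJ)/def2-SVP in the gas phase for the pentafluorophenyl member, 12.4 kcal/mol, is higher than that for the 1,3-dioxolan-2-yl member, 10.7 kcal/mol.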